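Look first at what sits on the atoms that react, in `O=[C:2]=[CH:7]F.O=[N+]([O-])c1cccc([CH:9]=[O:4])c1>>O=[N+]([O-])c1cccc([C@@H:9]2[C@@H:7](F)[C:2](=O)[O:4]2)c1`. C7 carries a fluorine and a hydrogen, and it is double-bonded to C2, which is double-bonded in turn to its own oxygen. C9 is a formyl carbon with O4 as its oxygen, and it hangs on a benzene ring that has a nitro group in the meta position. What has to happen? C7-C9 forms and C2-O4 forms, while C7-C2 and C9-O4 each drop to a single bond. The product holds a four-membered ring with a lactone carbonyl. The step drawn here, read from left to right, is a [2+2] cycloaddition of a ketene with a carbonyl compound to a beta-lactone.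

How high should the barrier be? The forecaster reasoned that the nitro group would pull density out of the ring and away from the formyl carbon. It reasoned that O4 would then be a weaker nucleophile, and that this would hurt the initial approach. The forecaster assumed that no catalyst would be there to bind either partner. It reasoned that charge separation along the path would stay unstabilised. The forecaster judged that these points would push the barrier up.

And what about the energy of the whole step? The forecaster reasoned that trading two pi bonds for two sigma bonds would be strongly favourable. It expected the four-membered ring to take back a share of that gain. It expected the weakened ester-type conjugation in the ring and the lost conjugation of the formyl group to cost energy as well. The forecaster concluded that the balance would still lie clearly on the side of the product.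

Now you need the terms of the comparison: what follows is electronic energy at ωB97M-V/def2-TZVP on geometries from B3LYP-D3(BJ)/def2-SVP in the gas phase wherever nothing else is named, with each barrier counted from the separated molecules. This step has a barrier of 11.8 kcal/mol in electronic energy above the separated molecules at ωB97M-V/def2-TZVP//B3LYP-D3(BJ)/def2-SVP in the gas phase. The blind forecast of 33.0 kcal/mol for the barrier in electronic energy above the separated molecules at ωB97M-V/def2-TZVP//B3LYP-D3(BJ)/def2-SVP in the gas phase lies 21.2 kcal/mol over the calculated value.

What happens when you change the method and keep the structures? In the calculation, keeping the structures of the saddle point and of the minima on both sides as B3LYP-D3(BJ)/def2-SVP gave them, the barrier in electronic energy above the separated molecules in the gas phase is 6.3 kcal/mol at B3LYP-D3(BJ)/def2-SVP, 8.2 kcal/mol at B3LYP-D3(BJ)/def2-TZVP, 12.3 kcal/mol at M06-2X/6-311+G(d,p), 12.5 kcal/mol at ωB97X-D/6-311+G(d,p) and 11.8 kcal/mol at ωB97M-V/def2-TZVP. Now measure these against the method that made the geometries. Set against B3LYP-D3(BJ)/def2-SVP, B3LYP-D3(BJ)/def2-TZVP//B3LYP-D3(BJ)/def2-SVP raises the barrier, counted from the separated molecules, by 1.9 kcal/mol, both in electronic energy in the gas phase. On to the next pair: set against B3LYP-D3(BJ)/def2-SVP, M06-2X/6-311+G(d,p)//B3LYP-D3(BJ)/def2-SVP raises the barrier, counted from the separated molecules, by 6.0 kcal/mol, both in electronic energy in the gas phase. And the last pair: set against B3LYP-D3(BJ)/def2-SVP, ωB97X-D/6-311+G(d,p)//B3LYP-D3(BJ)/def2-SVP raises the barrier, counted from the separated molecules, by 6.2 kcal/mol, both in electronic energy in the gas phase.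

Where does the step lead? The path closes with a -36.2 kcal/mol reaction energy in electronic energy between the minima at the two ends of the path at ωB97M-V/def2-TZVP//B3LYP-D3(BJ)/def2-SVP in the gas phase. The calculation also gives a -32.3 kcal/mol reaction energy in electronic energy between the minima at the two ends of the path at B3LYP-D3(BJ)/def2-SVP in the gas phase. Next comes a -41.6 kcal/mol reaction energy in electronic energy between the separate, relaxed molecules of the two sides at ωB97M-V/def2-TZVP//B3LYP-D3(BJ)/def2-SVP in the gas phase. The blind forecast of -22.0 kcal/mol for the reaction energy in electronic energy between the separate, relaxed molecules of the two sides at ωB97M-V/def2-TZVP//B3LYP-D3(BJ)/def2-SVP in the gas phase lies 19.6 kcal/mol over the calculated value.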